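How does this pair of molecules react, and which atoms end up where?

Start at the reactant end of the path, with everything as drawn: `[CH3:4][CH2:6][OH:9].CC(C)[C:7]#[CH:5]>>[CH2:4]=[CH2:6].CC(C)[C:7](=[CH2:5])[OH:9]`. Take the left side one molecule at a time. In `[CH3:4][CH2:6][OH:9]`, the oxygen O9 sits on C6, C6 is joined to C4, and C4 carries the hydrogen H4. In `CC(C)[C:7]#[CH:5]`, a triple bond joins C5 and C7, and C7 carries the isopropyl group, which stays on C7 throughout.

Now compare the two sides of the reaction. Two bonds form, C7-O9 and C5-H4. Two bonds break, C6-O9 and C4-H4. C6-C4 is drawn single on the left and double on the right, and C7-C5 is drawn triple on the left and double on the right. Put plainly, O9 leaves C6 and arrives on C7, while H4 leaves C4 and arrives on C5.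

Follow the atoms round with your finger: C4 to C6, C6 to O9, O9 to C7, C7 to C5, C5 to H4, and H4 back to C4. These are the reacting atoms, and at the transition state they form a ring of six atoms.

That leaves three open questions. Where along the path does the transition state lie? How high is it? Do the four bonds change together or one after the other?

We need two conventions for the numbers. Barriers are counted from the complex of the two partners; unless something else is named they are given in electronic energy, in the gas phase, at B3LYP-D3(BJ)/def2-SVP. Also, bond orders are Wiberg bond orders in the IAO basis.

Put your eye on the two gaps that have to close, C7-O9 and C5-H4, and on the two bonds that have to go, C4-H4 and C6-O9. At 1% of the stretch of the path in which the bonds change the electronic energy at B3LYP-D3(BJ)/def2-SVP in the gas phase is 38.8 kcal/mol above the complex of the two partners, with C5-H4 at 2.24 Å (bond order 0.02), C7-O9 at 2.07 Å (0.15), C4-H4 at 1.09 Å (0.93), C6-O9 at 1.43 Å (0.96).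

Next, look for the top of the climb, the saddle point on the way from one side of the reaction to the other. The transition state comes at 65% of the stretch of the path in which the bonds change. Placed by its bonds, judged by how far the bond changes have come, the transition state is central. The calculation puts this saddle point at a barrier of 69.5 kcal/mol in electronic energy above the complex of the two partners at B3LYP-D3(BJ)/def2-SVP in the gas phase. Right beside it stands a barrier of 74.1 kcal/mol in electronic energy above the complex of the two partners at ωB97M-V/def2-TZVP//B3LYP-D3(BJ)/def2-SVP in the gas phase.

Now for the sequence of the four bond changes. The path has a single stage. Start with the new bond to oxygen and hold the two bonds to hydrogen against it: along the path C5-H4 lags behind C7-O9, and along the path C4-H4 lags behind C7-O9. For the two bonds at O9, along the path C7-O9 changes before C6-O9. The two bonds at H4 are the next pair to compare: along the path C4-H4 and C5-H4 change together.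

Past the saddle point, read the same four bonds once more: the new ones, C5-H4 and C7-O9, and the old ones, C4-H4 and C6-O9. At 95% of the stretch of the path in which the bonds change the electronic energy at B3LYP-D3(BJ)/def2-SVP in the gas phase is 22.3 kcal/mol above the complex of the two partners, with C5-H4 at 1.10 Å (bond order 0.91), C7-O9 at 1.39 Å (1.02), C4-H4 at 2.04 Å (0.03), C6-O9 at 2.01 Å (0.13). The point at 95% of that stretch is not the path's end: its energy stands 38.9 kcal/mol above the minimum at the product end of the path. Overall the calculation gives a reaction energy of -16.6 kcal/mol in electronic energy between the minima at the two ends of the path at B3LYP-D3(BJ)/def2-SVP in the gas phase.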